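`C[C:6]1=[C:8](Cl)[C:7](=[O:3])[C:9](=[O:5])[O:2]1`

Two bonds have to break in this step, O2-C9 and C9-C7, and no pair of atoms that stands apart in the reactant becomes newly bonded. The reactant `C[C:6]1=[C:8](Cl)[C:7](=[O:3])[C:9](=[O:5])[O:2]1` is a five-membered ring of O2, C6, C8, C7 and C9, with a methyl group on C6, a chlorine on C8, and the carbonyl oxygens O3 and O5 on C7 and C9. With O2-C9 and C9-C7 gone, C9 leaves with O5 alone as `[C-:9]#[O+:5]`, and the open chain `C[C:6](=[O:2])[C:8](Cl)=[C:7]=[O:3]` remains. The other bonds are rewritten along that chain: O2-C6 rises to a double bond, C7-C8 rises to a double bond and C8-C6 drops to a single bond, while C9-O5 ends as the triple bond of the departing molecule. As drawn, from left to right, this step is a loss of carbon monoxide from a furan-2,3-dione to an alpha-oxoketene.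

The saddle point of this step and the minima on both sides were optimised at B3LYP-D3(BJ)/def2-SVP. Each further level discussed here is a single point on those geometries. How high is the barrier at the level of the geometry? What do the two further levels give for this saddle point, and by how much does each differ from the geometry's own level? Barriers are counted from the reactant at its lowest located minimum; unless something else is named they are given in electronic energy, in the gas phase, at B3LYP-D3(BJ)/def2-SVP.

Passing from `CC1=C(Cl)C(=O)C(=O)O1` to the saddle point takes a 30.7 kcal/mol barrier in electronic energy above the reactant at its lowest located minimum at B3LYP-D3(BJ)/def2-SVP in the gas phase. The first single point gives a 35.7 kcal/mol barrier in electronic energy above the reactant at its lowest located minimum at PBE0-D3(BJ)/def2-TZVP//B3LYP-D3(BJ)/def2-SVP in the gas phase. The second single point gives a 35.9 kcal/mol barrier in electronic energy above the reactant at its lowest located minimum at ωB97X-D/def2-SVP//B3LYP-D3(BJ)/def2-SVP in the gas phase.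

Now the reaction energies, with the ring on one side and the separated `CC(=O)C(Cl)=C=O` and `[C-]#[O+]` on the other. The calculation puts the step at a 25.6 kcal/mol reaction energy in electronic energy between the separate, relaxed molecules of the two sides at B3LYP-D3(BJ)/def2-SVP in the gas phase. The first single point yields a 29.4 kcal/mol reaction energy in electronic energy between the separate, relaxed molecules of the two sides at PBE0-D3(BJ)/def2-TZVP//B3LYP-D3(BJ)/def2-SVP in the gas phase. The second single point yields a 26.6 kcal/mol reaction energy in electronic energy between the separate, relaxed molecules of the two sides at ωB97X-D/def2-SVP//B3LYP-D3(BJ)/def2-SVP in the gas phase.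

What remains is the shift of each barrier against the geometry's own level, taken in the same order. In electronic energy in the gas phase, the change from B3LYP-D3(BJ)/def2-SVP to PBE0-D3(BJ)/def2-TZVP//B3LYP-D3(BJ)/def2-SVP raises the barrier, counted from the reactant at its lowest located minimum, by 5.1 kcal/mol. Turning to the remaining level, in electronic energy in the gas phase, the change from B3LYP-D3(BJ)/def2-SVP to ωB97X-D/def2-SVP//B3LYP-D3(BJ)/def2-SVP raises the barrier, counted from the reactant at its lowest located minimum, by 5.3 kcal/mol. Outside that comparison, ωB97M-V/def2-TZVP, which benchmarks usually find more accurate, gives this step a barrier of 30.5 kcal/mol and a reaction energy of +18.8 kcal/mol on the same geometries.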